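A: Start from the ring as drawn, `C[c:4]1[cH:1][cH:6]c[nH:5]1`. It has five members. C4 carries the methyl group and is bonded to N5, which bears a hydrogen, and to C1. C1 has one hydrogen of its own and is bonded on its other side to C6. C6 holds H6.

B: And the product?

A: `C[C+:4]1[CH2:1][C-:6]=C[NH:5]1`. The former H6 now sits on C1, which has become a methylene carbon. C6 has no hydrogen and is drawn with a negative charge, C4 with a positive one. The whole reaction is `C[c:4]1[cH:1][cH:6]c[nH:5]1>>C[C+:4]1[CH2:1][C-:6]=C[NH:5]1`.

B: So the hydrogen moves from one ring carbon to its neighbour. Which bonds does that touch?

A: C1-H6 forms and C6-H6 breaks. C1, C6 and H6 are the reacting atoms, and they make a ring of three atoms in the transition state.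

B: Then I have three questions. Where do the atoms stand at the start of the stretch in which the bonds change? Where on that stretch does the transition state lie? How high is the barrier?

A: Two conventions come in here. For the energies, unless something else is named, an energy here is an electronic energy at B3LYP-D3(BJ)/def2-SVP in the gas phase, and a barrier is counted from the minimum at the reactant end of the path. For the bonds, the bond orders are of Wiberg's kind, in the IAO basis.

B: Good. Take the start of the stretch and look at H6 between its two carbons.

A: The calculation gives a point there: 1% into the stretch of the path in which the bonds change, the electronic energy at B3LYP-D3(BJ)/def2-SVP in the gas phase stands at 49.7 kcal/mol above the minimum at the reactant end of the path; C1-H6 is 1.76 Å long (bond order 0.04), C6-H6 is 1.13 Å long (0.89).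

B: Next I want the top of the path. The same two distances are the thing to look at, and the energy beside them. Does the path have any stop on the way?

A: On that, the path runs in one stage.

B: And the place of the top?

A: According to the calculation, the transition state comes at 57% of the stretch of the path in which the bonds change. At that place H6 stands between C1 and C6 like this: 57% into the stretch of the path in which the bonds change, the electronic energy at B3LYP-D3(BJ)/def2-SVP in the gas phase stands at 85.1 kcal/mol above the minimum at the reactant end of the path; C1-H6 is 1.20 Å long (bond order 0.58), C6-H6 is 1.45 Å long (0.29).

B: How is that position to be called?

A: Judged by how far the bond changes have come, the transition state is late.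

B: What about the two bonds to H6, each taken alone? Where does each reach the middle of its change?

A: The calculation finds that C6-H6 is half changed at 43% of the stretch of the path in which the bonds change, and that C1-H6 is half changed at 47% of that stretch.

B: That leaves the height. What does the hydrogen shift cost?

A: For the path itself the calculation gives a barrier of 85.1 kcal/mol in electronic energy above the minimum at the reactant end of the path at B3LYP-D3(BJ)/def2-SVP in the gas phase.

B: And with the second method on the same geometries?

A: There the calculation gives a barrier of 82.8 kcal/mol in electronic energy above the minimum at the reactant end of the path at ωB97M-V/def2-TZVP//B3LYP-D3(BJ)/def2-SVP in the gas phase.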